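The first thought on seeing this pair would be of a small charged chain of three atoms and a triple bond. The step as drawn is `[CH2:4]=[NH+:7][CH2-:3].C[C:9]#[C:1]c1cccc(C#N)c1>>C[C:9]1=[C:1](c2cccc(C#N)c2)[CH2:3][NH:7][CH2:4]1`.

As drawn, from left to right, this step is a 1,3-dipolar cycloaddition of an azomethine ylide to an alkyne.

Partner A is `[CH2:4]=[NH+:7][CH2-:3]`, which bears C3, C4 and N7, and partner B is `C[C:9]#[C:1]c1cccc(C#N)c1`, which bears C1 and C9. In partner A, C3 and C4 are the two end carbons, joined through N7. As drawn, N7 carries a formal plus charge and C3 a formal minus charge. In partner B, C1 carries the aryl ring with its cyano group, and C9 carries a methyl group. Two new bonds form, C4-C9 and C3-C1, and the ring drawn in the product has five atoms. C1 and C9 are triple-bonded on the left and double-bonded on the right, and the C4-N7 double bond becomes a single bond.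

The forecaster judged partner A to be very reactive, with nothing attached to its end carbons. It expected the main flow of electrons to run from partner A into partner B. The forecaster reasoned that this bare partner should add easily. It expected the methyl group on C9 and the aryl group on C1 to add some resistance at both carbons and to raise the barrier somewhat. The forecaster thought the cyano group would lower the acceptor level of partner B a little and offset part of that rise. It then guessed a single figure for the barrier from these effects.

The forecaster expected the two new bonds to be unequal at the transition state. It reasoned that charge entering partner B should collect on C1, next to the cyano-bearing ring. The forecaster concluded that C9 should be the carbon attacked preferentially, and that C4-C9 should be the shorter forming bond and C3-C1 the longer one. The forecaster judged that an easy and strongly downhill step should place the transition state early. It expected both forming bonds to stay well above their final lengths there.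

Now to the calculation, and the height of the climb comes up at once. One note on the energies: energies are given in electronic energy at ωB97M-V/def2-TZVP//B3LYP-D3(BJ)/def2-SVP in the gas phase and a barrier is counted from the separated molecules, unless something else is named. The calculation reports a 4.9 kcal/mol barrier at ωB97M-V/def2-TZVP//B3LYP-D3(BJ)/def2-SVP in the gas phase, in electronic energy, above the complex of the two partners. Next comes a 1.8 kcal/mol barrier at ωB97M-V/def2-TZVP//B3LYP-D3(BJ)/def2-SVP in the gas phase, in electronic energy, above the separated molecules. The blind forecast of 9.0 kcal/mol for the barrier in electronic energy above the separated molecules at ωB97M-V/def2-TZVP//B3LYP-D3(BJ)/def2-SVP in the gas phase lies 7.2 kcal/mol over the calculated value.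

For the step as a whole, the calculation has a reaction energy of -85.7 kcal/mol at ωB97M-V/def2-TZVP//B3LYP-D3(BJ)/def2-SVP in the gas phase, in electronic energy, between the separate, relaxed molecules of the two sides. Turning to the frontier orbitals, the gap from the HOMO of partner B to the LUMO of partner A at B3LYP-D3(BJ)/def2-SVP, 6.8 eV, is larger than the gap from the HOMO of partner A to the LUMO of partner B at B3LYP-D3(BJ)/def2-SVP, 2.6 eV. Getting the partners into shape has a cost: the electronic distortion energy of partner A at B3LYP-D3(BJ)/def2-SVP in the gas phase, 4.3 kcal/mol, is smaller than that of partner B, 6.8 kcal/mol. The contact between them brings an electronic interaction energy of -11.9 kcal/mol between the two distorted partners at the transition state at B3LYP-D3(BJ)/def2-SVP in the gas phase.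

The path runs in one stage, through a transition state whose reacting atoms form a ring of five atoms. The optimised structure has C4-C9 at 2.41 Å at the transition state. The forecast of 2.25 Å for C4-C9 is 0.16 Å shorter than the calculated value. The second forming bond appears as C3-C1 at 2.62 Å. The forecast of 2.42 Å for C3-C1 is 0.20 Å shorter than the calculated value. In the finished ring the computed values are C4-C9 at 1.52 Å at the product end of the path and C3-C1 at 1.53 Å.

Charges are IAO charges and bond orders are Wiberg bond orders in the IAO basis, at B3LYP-D3(BJ)/def2-SVP. The new bonds appear as C4-C9 with a bond order of 0.23 at the transition state and C3-C1 with a bond order of 0.15. The bonds already present in the partners stand as C4-N7 with a bond order of 1.33, N7-C3 with a bond order of 1.40 and C9-C1 with a bond order of 2.52.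

On the movement of electrons, partner A has given up 0.18 e of charge at the transition state, and partner B has taken up 0.18 e of charge at the transition state. The end carbons of partner A start with a charge of -0.38 e on C4 at the reactant end of the path and a charge of -0.36 e on C3. At the saddle point they carry a charge of -0.30 e on C4 at the transition state and a charge of -0.28 e on C3.

Back to the new bonds: C4-C9 stands at 22% of its change in bond order, and C3-C1 stands at 14% of its change in bond order. The two forming bonds have made 18% of their change in bond order on average. As for where the saddle point sits along the path, the blind forecast that the transition state would be early holds: the transition state is early.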